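In `CN1[CH2:8][C:6](c2cccnc2)=[C:9](C)[CH2:5]1>>Cn1[cH:8][c:6](-c2cccnc2)[c:9](C)[cH:5]1.[H][H]`, one bond has to be made, H8-H5, and two have to be broken, H8-C8 and C5-H5. As drawn, from left to right, this step is a loss of dihydrogen from a five-membered ring (a 1,4-elimination across the ring). The reactant is a dihydropyrrole, a five-membered ring of one nitrogen and four carbons. The nitrogen carries a methyl group and is bonded to the two ring methylene carbons, C8 and C5. C8 bears H8 and a second hydrogen; C5 bears H5 and a second hydrogen. The ring's one double bond, C6-C9, joins the other two ring carbons. C6 is bonded to C8 and carries a pyridine ring, attached through the carbon next but one to the pyridine nitrogen. C9 is bonded to C5 and carries a methyl group. H8 and H5 leave the ring as dihydrogen, the second product. C8-C6 rises to a double bond, C9-C5 rises to a double bond, and C6-C9 drops to a single bond. The new ring is a pyrrole, in which C8 and C5 each bear one hydrogen. Counted from the reactant at its lowest located minimum: electronic energies, gas phase, geometries from B3LYP-D3(BJ)/def2-SVP throughout. 49.1 kcal/mol at M06-2X/def2-TZVP, 48.2 kcal/mol at ωB97M-V/def2-TZVP: this step's barrier moves by -0.9 kcal/mol between the two. In its class, 266 steps computed alike, the same change comes to -1.1 kcal/mol in the median and to between -1.7 kcal/mol and -0.9 kcal/mol in eight of ten: this step lies at the upper edge of that span. The ωB97M-V/def2-TZVP barrier of a next step computed alike is estimated from its M06-2X/def2-TZVP barrier by adding the class's median, and 0.6 kcal/mol is the allowance: eight of ten or more of the steps counted came within the allowance. Left as it stands, this step's 49.1 kcal/mol at M06-2X/def2-TZVP lies 0.9 kcal/mol from its barrier at ωB97M-V/def2-TZVP; once the median is added the distance is 0.2 kcal/mol (the sum: 48.0 kcal/mol): within the allowance. This step is one of the 266 steps counted.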